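Student: In the rearrangement `O=C1[O:5][CH2:8][C@@:4]12C[O:7]2>>O=C1[O:5][C:4]12C[O:7][CH2:8]2`, what happens along the path, and how high is the climb?

Start with what the drawing tells you. In the reactant `O=C1[O:5][CH2:8][C@@:4]12C[O:7]2` two small rings share the quaternary carbon C4. One is a ring of four atoms that holds the carbonyl carbon, the ring oxygen O5, the methylene carbon C8 and C4. The other is a ring of three atoms made of C4, the oxygen O7 and an unlabelled methylene carbon. In the product `O=C1[O:5][C:4]12C[O:7][CH2:8]2` the ring sizes have swapped: the carbonyl carbon, O5 and C4 now make a ring of three atoms, and O7 sits with C8, C4 and the unlabelled methylene carbon in a ring of four. Four bonds have to change for that. O5-C4 forms and C8-O7 forms. C4-O7 breaks and O5-C8 breaks. The four reacting atoms O5, C8, O7 and C4 form a ring of four atoms at the transition state, so the methylene group C8 passes from O5 to O7 while O5 passes from C8 to C4.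

What would one expect from the structures alone? The forecaster reasoned that the changes around such a closed square should not run synchronously. It thought that the bond from O5 to C8 should be the weakest link, so that it would give way before the new bond from C8 to O7 closes. The forecaster judged that the product ring holding the carbonyl carbon would be costly, and it expected a late transition state on those grounds. The forecaster argued that the breaking events would cluster before the forming events, so that the path should run in two stages through one transition state. The forecaster expected a large barrier for such a four-centre geometry.

Now the calculation. Two conventions are needed to follow it: the level is B3LYP-D3(BJ)/def2-SVP in the gas phase and the energies are given in electronic energy, unless something else is named; a barrier is counted from the minimum at the reactant end of the path. Also, charges are IAO charges and bond orders are Wiberg bond orders in the IAO basis.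

Look at the four distances of the square where the stretch of bond change opens: at 1% of the stretch of the path in which the bonds change the electronic energy at B3LYP-D3(BJ)/def2-SVP in the gas phase is 30.2 kcal/mol above the minimum at the reactant end of the path, with O5-C4 at 2.17 Å (bond order 0.04), C8-O7 at 2.46 Å (0.04), C4-O7 at 1.40 Å (0.93), O5-C8 at 1.94 Å (0.76).

Where on this stretch does the top of the path lie? The calculation finds that the transition state comes at 35% of the stretch of the path in which the bonds change. For its height it gives a barrier of 65.9 kcal/mol in electronic energy above the minimum at the reactant end of the path at B3LYP-D3(BJ)/def2-SVP in the gas phase. A second energy on the same geometry gives a barrier of 67.6 kcal/mol in electronic energy above the minimum at the reactant end of the path at ωB97M-V/def2-TZVP//B3LYP-D3(BJ)/def2-SVP in the gas phase. On the height, the blind forecast of 52.0 kcal/mol for the barrier in electronic energy above the minimum at the reactant end of the path at B3LYP-D3(BJ)/def2-SVP in the gas phase came out 13.9 kcal/mol too low. On the place of the top, the blind forecast that the transition state would be late does not hold: judged by how far the bond changes have come, the transition state is central.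

Do the four bonds change as one, or in a sequence? According to the calculation, along the path O5-C8 changes before O5-C4, and along the path C4-O7 lags behind O5-C8. The two bonds at C4 can be asked about as a pair as well: along the path C4-O7 changes before O5-C4. For the pair of bonds at C8 that the forecaster had ranked, the blind forecast that O5-C8 would change before C8-O7 along the path has the numbers leaning in its favour: they put O5-C8 ahead where the stretch of bond change opens, though not by enough on every measure for a firm call. On the form of the path as a whole, the forecast that the path would run in two stages holds: the path runs in two stages through a single transition state, with no minimum between them.

What remains is the other side of the top. Look at the same four distances again, and above all at the two bonds of C4 to its oxygen atoms, where the stretch of bond change closes: at 100% of the stretch of the path in which the bonds change the electronic energy at B3LYP-D3(BJ)/def2-SVP in the gas phase is 31.8 kcal/mol above the minimum at the reactant end of the path, with O5-C4 at 1.67 Å (bond order 0.75), C8-O7 at 1.45 Å (0.93), C4-O7 at 2.00 Å (0.09), O5-C8 at 2.83 Å (0.03).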